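`FC(F)(F)[N+:7]([BH3-:9])=[CH2:3]`

Which quantity changes from member to member along with the barrier when the group on N7 is varied in the passage of H9 from B9 to C3?

Start with two members, the trifluoromethyl one, `FC(F)(F)[N+:7]([BH3-:9])=[CH2:3]>>FC(F)(F)[N:7]([BH2:9])[CH3:3]`, and the cyclobutyl one, `C1CC([N+:7]([BH3-:9])=[CH2:3])C1>>C1CC([N:7]([BH2:9])[CH3:3])C1`. Both reactants have a positive nitrogen, N7, doubly bonded to the methylene carbon C3 and singly bonded to the negative boron B9, which carries three hydrogens, H9 among them. Both products are drawn neutral. The H9-C3 bond forms, the B9-H9 bond breaks, and C3-N7 drops to a single bond. B9 and C3 are both neighbours of N7, and this core is the same in all twelve members.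

What differs is the group on N7, bonded directly to the atom that links the two reacting centres. As drawn, the twelve groups fall into four families. Three are open chains joined through carbon: trifluoromethyl and difluoromethyl, with three and two fluorines on the carbon bound to N7, and acetoxymethyl, where that carbon bears the ester oxygen. Two are saturated rings: the four-membered cyclobutyl ring and 1,3-dioxolan-2-yl, a five-membered ring whose carbon on N7 stands between two oxygens. Five are six-membered carbon rings, such as 4-methoxyphenyl, `[BH3-:9][N+:7](=[CH2:3])c1ccc(OC)cc1`, and 2-fluorophenyl, `[BH3-:9][N+:7](=[CH2:3])c1ccccc1F`, alongside 3-fluorophenyl, 3-chlorophenyl and 3,5-difluorophenyl. Their ring substituents differ in kind and in place: the fluorine of 2-fluorophenyl stands on the ring atom next to the carbon bound to N7, and the methoxy group stands opposite that carbon. The last two are the furyl rings, `[BH3-:9][N+:7](=[CH2:3])c1ccco1` and `[BH3-:9][N+:7](=[CH2:3])c1ccoc1`, five-membered with one oxygen. In 2-furyl the carbon on N7 is bonded to the ring oxygen, and in 3-furyl one ring carbon lies between them.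

Energies enter now, under one convention: unless something else is named, barriers are counted from the reactant at its lowest located minimum and given in electronic energy, in the gas phase, at ωB97M-V/def2-TZVP//B3LYP-D3(BJ)/def2-SVP. How high is the climb for the two members we began with? The lowest barrier in electronic energy above the reactant at its lowest located minimum at ωB97M-V/def2-TZVP//B3LYP-D3(BJ)/def2-SVP in the gas phase in the series is 20.6 kcal/mol, for the trifluoromethyl member. The highest barrier in electronic energy above the reactant at its lowest located minimum at ωB97M-V/def2-TZVP//B3LYP-D3(BJ)/def2-SVP in the gas phase in the series is 29.0 kcal/mol, for the cyclobutyl member. Between them lies a range of 8.4 kcal/mol between the lowest and the highest value of the barrier in electronic energy above the reactant at its lowest located minimum at ωB97M-V/def2-TZVP//B3LYP-D3(BJ)/def2-SVP in the gas phase in the series.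

How do the other ten members spread out? Among the open chains and furyl rings, the barrier in electronic energy above the reactant at its lowest located minimum at ωB97M-V/def2-TZVP//B3LYP-D3(BJ)/def2-SVP in the gas phase for the difluoromethyl member, 23.1 kcal/mol, is lower than that for the 2-furyl member, 26.5 kcal/mol. Two of the halogen-bearing six-membered rings can stand side by side: the barrier in electronic energy above the reactant at its lowest located minimum at ωB97M-V/def2-TZVP//B3LYP-D3(BJ)/def2-SVP in the gas phase for the 3-chlorophenyl member, 26.3 kcal/mol, and that for the 3,5-difluorophenyl member, 25.8 kcal/mol, are about the same. Across two families, the barrier in electronic energy above the reactant at its lowest located minimum at ωB97M-V/def2-TZVP//B3LYP-D3(BJ)/def2-SVP in the gas phase for the 2-fluorophenyl member, 26.2 kcal/mol, and that for the acetoxymethyl member, 26.1 kcal/mol, are about the same. A saturated ring meets a six-membered one in the next pair: the barrier in electronic energy above the reactant at its lowest located minimum at ωB97M-V/def2-TZVP//B3LYP-D3(BJ)/def2-SVP in the gas phase for the 1,3-dioxolan-2-yl member, 25.1 kcal/mol, is lower than that for the 3-fluorophenyl member, 26.4 kcal/mol. The 3-furyl ring comes out with a 27.9 kcal/mol barrier in electronic energy above the reactant at its lowest located minimum at ωB97M-V/def2-TZVP//B3LYP-D3(BJ)/def2-SVP in the gas phase for the 3-furyl member. The ring with the methoxy group has a 27.5 kcal/mol barrier in electronic energy above the reactant at its lowest located minimum at ωB97M-V/def2-TZVP//B3LYP-D3(BJ)/def2-SVP in the gas phase for the 4-methoxyphenyl member.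

Now the reaction energies. The calculation arrives at a reaction energy for the trifluoromethyl member of -41.7 kcal/mol in electronic energy between the reactant and the product, each at its lowest located minimum at ωB97M-V/def2-TZVP//B3LYP-D3(BJ)/def2-SVP in the gas phase. Its neighbour with two fluorines has a reaction energy for the difluoromethyl member of -39.6 kcal/mol in electronic energy between the reactant and the product, each at its lowest located minimum at ωB97M-V/def2-TZVP//B3LYP-D3(BJ)/def2-SVP in the gas phase. Among the rings there is a reaction energy for the 2-furyl member of -32.6 kcal/mol in electronic energy between the reactant and the product, each at its lowest located minimum at ωB97M-V/def2-TZVP//B3LYP-D3(BJ)/def2-SVP in the gas phase. The methoxy-bearing ring brings a reaction energy for the 4-methoxyphenyl member of -31.0 kcal/mol in electronic energy between the reactant and the product, each at its lowest located minimum at ωB97M-V/def2-TZVP//B3LYP-D3(BJ)/def2-SVP in the gas phase. The four-membered ring has a reaction energy for the cyclobutyl member of -29.6 kcal/mol in electronic energy between the reactant and the product, each at its lowest located minimum at ωB97M-V/def2-TZVP//B3LYP-D3(BJ)/def2-SVP in the gas phase. Does the reaction energy go along with the barrier here?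

Among the twelve members, in every pair that differs in both, the lower barrier in electronic energy above the reactant at its lowest located minimum at ωB97M-V/def2-TZVP//B3LYP-D3(BJ)/def2-SVP in the gas phase goes with the lower reaction energy between the reactant and the product, each at its lowest located minimum; in ten further pairs the barrier differs though the reaction energy does not.

The next question concerns the transition state. For this part, by bond order is meant the Wiberg bond order in the IAO basis, at B3LYP-D3(BJ)/def2-SVP. How far have the bonds come at that point? The transition state is early in all twelve members. H9-C3 stands at 6% of its change in bond order at the transition state of the trifluoromethyl member, and B9-H9 stands at 10% of its change in bond order. B9-H9 and H9-C3 are about equally far along at the transition state of the trifluoromethyl member.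

The geometry comes next, family by family. Among the open chains the optimised structures have an H9-C3 distance of 2.14 Å at the transition state of the trifluoromethyl member and an H9-C3 distance of 2.09 Å at the transition state of the acetoxymethyl member. The saturated rings have an H9-C3 distance of 2.08 Å at the transition state of the 1,3-dioxolan-2-yl member and an H9-C3 distance of 2.04 Å at the transition state of the cyclobutyl member. Two of the six-membered rings have an H9-C3 distance of 1.98 Å at the transition state of the 4-methoxyphenyl member and an H9-C3 distance of 2.00 Å at the transition state of the 3,5-difluorophenyl member. The furyl rings have an H9-C3 distance of 2.07 Å at the transition state of the 2-furyl member and an H9-C3 distance of 2.00 Å at the transition state of the 3-furyl member. Does the H9-C3 distance at the transition state go along with the barrier?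

Among the twelve members, in thirty of the thirty-six pairs that differ in both, the lower barrier in electronic energy above the reactant at its lowest located minimum at ωB97M-V/def2-TZVP//B3LYP-D3(BJ)/def2-SVP in the gas phase goes with the longer H9-C3 distance at the transition state, in the other six with the shorter; in eleven further pairs the barrier differs though that distance does not.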